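Student: How high would the barrier be, and what would the transition state look like, if this aldehyde fell apart into three molecules in a single step?

Let us begin with what a forecaster could see, and what was hidden. Visible were the drawn structures, the list of bonds that change, and the kind of quantity asked for. Hidden was every number of the calculation. The starting molecule is `N#C[C@H:4]([CH:1]=[O:6])[CH3:5]`. It ends as carbon monoxide `[C-:1]#[O+:6]`, the cyano-substituted alkene `[CH2:5]=[CH:4]C#N` and dihydrogen `[H][H]`. Reading the labels, C4 carries the cyano group, the aldehyde carbon C1 and the methyl carbon C5. The bond H5-H1 forms. The bonds C1-H1, C5-H5 and C4-C1 all break. The reacting atoms C1, C4, C5, H5 and H1 make a ring of five atoms at the transition state.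

From this much the forecaster reasoned toward a barrier. The forecaster argued that three sigma bonds break while a single sigma bond and two pi bonds are made. It reasoned that the methyl bond to hydrogen should be strong and unactivated. The forecaster thought that the two hydrogens would have trouble reaching each other across so small a ring. The cyano group was expected to help somewhat as the bond from C4 to the carbonyl carbon lengthens, and the forecaster judged that this help would leave the cost of the step essentially unchanged. The aldehyde hydrogen was expected to be easier to remove than an alkyl one. On position, the forecaster concluded that the transition state should sit toward the product side. On geometry, the forecaster pictured the carbon-carbon bond to the leaving carbonyl as already stretched, and it expected the methyl hydrogen to be reaching across toward its partner with its own bond lengthened.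

Now the calculation. Geometry comes before energy. In the starting molecule it gives C4-C1 measuring 1.53 Å at the reactant end of the path and C5-H5 measuring 1.10 Å. The saddle point then shows 0.92 Å for H5-H1 and 1.61 Å for C1-H1 and 1.52 Å for C5-H5 and 2.27 Å for C4-C1 at the transition state. For reference, the finished dihydrogen has H5-H1 measuring 0.76 Å at the product end of the path.

How far has each bond gone at that point? A convention is needed here: bond orders are Wiberg bond orders in the IAO basis and charges are IAO charges, at B3LYP-D3(BJ)/def2-SVP. The calculation gives a C4-C1 bond order of 0.28 at the transition state and a C5-H5 bond order of 0.37. For the new bond between the hydrogens it gives an H5-H1 bond order of 0.53. Over the whole set, the four forming and breaking bonds have made 63% of their change in bond order on average. The calculation also gives a synchronicity of 0.94 at the transition state, and along the path the bonds change in one stage. As for the two bonds to hydrogen, along the path C1-H1 and C5-H5 change together.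

Only now does the question of height come up, and it needs its own convention: unless something else is named, an energy here is an electronic energy at ωB97M-V/def2-TZVP on geometries from B3LYP-D3(BJ)/def2-SVP in the gas phase, and a barrier is counted from the minimum at the reactant end of the path. The climb from the aldehyde comes out in the calculation as a barrier of 73.6 kcal/mol in electronic energy above the minimum at the reactant end of the path at ωB97M-V/def2-TZVP//B3LYP-D3(BJ)/def2-SVP in the gas phase. Across the whole step the calculation gives a reaction energy of 33.6 kcal/mol in electronic energy between the minima at the two ends of the path at ωB97M-V/def2-TZVP//B3LYP-D3(BJ)/def2-SVP in the gas phase. You may ask how the choice of functional bears on the height: the same saddle point gives a barrier in electronic energy above the minimum at the reactant end of the path in the gas phase of 69.5 kcal/mol at B3LYP-D3(BJ)/def2-SVP, 73.0 kcal/mol at M06-2X/def2-TZVP and 73.6 kcal/mol at ωB97M-V/def2-TZVP.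

That leaves the guesses, one at a time. On the height of the climb, the blind forecast of 82.0 kcal/mol for the barrier in electronic energy above the minimum at the reactant end of the path at ωB97M-V/def2-TZVP//B3LYP-D3(BJ)/def2-SVP in the gas phase came out 8.4 kcal/mol too high. On where the saddle point lies along the path, the blind forecast that the transition state would be late holds: the transition state is late. On the methyl bond to hydrogen, the blind forecast of 1.45 Å for C5-H5 at the transition state came out 0.07 Å too short, which counts as a hit. On the bond to the leaving carbonyl carbon, the forecast of 2.15 Å for C4-C1 came out 0.12 Å too short, which counts as a hit.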